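`C/[CH:4]=[N+:9](/C)[O-:2].O=C1OC[CH:8]=[CH:1]1>>C[C@@H:4]1[N:9](C)[O:2][C@@H:1]2C(=O)OC[C@H:8]12`

`C=C/[CH:4]=[N+:9](/C)[O-:2].O=C1OC[CH:8]=[CH:1]1>>C=C[C@H:4]1[N:9](C)[O:2][C@H:1]2C(=O)OC[C@@H:8]12`

Read from left to right, both reactions drawn here are of one class: each is a 1,3-dipolar cycloaddition of a nitrone to an alkene.

In both reactions the alkene partner is the same molecule, a five-membered unsaturated lactone. Its ring contains the C8-C1 double bond, with C1 attached to the carbonyl carbon and C8 attached to the ring methylene carbon. The nitrone has the same core in each reaction: C4 is doubly bonded to N9, and N9 carries a positive charge, a methyl group and O2, the oxygen with the negative charge. In the methyl member and the vinyl member alike, the new bonds are C4-C8 and O2-C1. C4-N9 drops to a single bond, C8-C1 drops to a single bond, and no bond is drawn as breaking outright. The members differ in one group, the substituent on C4: a methyl group in the methyl member, a vinyl group in the vinyl member. This group sits directly on an atom that gains a bond, and the double bond of the vinyl group is drawn unchanged in the product. Each product is bicyclic: a new five-membered ring of O2, N9, C4, C8 and C1 is fused to the intact lactone ring through the C8-C1 bond. The methyl group stays on N9, and the varied group stays on C4.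

At 1.0 kcal/mol or less a gap counts as too close to call; the energies in both media rest on the geometries optimised in the gas phase; for either member a barrier is the height above the separated molecules; electronic energy and the level B3LYP-D3(BJ)/def2-SVP apply to every barrier here. Each member's transition state is the exo one; the endo paths are not compared here. The methyl member comes to a barrier of 10.4 kcal/mol in the gas phase, the vinyl member to one of 11.7 kcal/mol; the methyl member's is the lower by 1.3 kcal/mol. The methyl member's barrier stands at 12.2 kcal/mol and the vinyl member's at 14.0 kcal/mol in a conductor-like polarizable continuum model of acetonitrile, a gap of 1.8 kcal/mol with the methyl member as the lower. The methyl member's barrier moves by +1.8 kcal/mol from the gas phase to the conductor-like model of acetonitrile, the vinyl member's by +2.3 kcal/mol; the vinyl member's barrier less the methyl member's makes a gap of +1.3 kcal/mol before the change and of +1.8 kcal/mol after, a move of 0.5 kcal/mol. For the 348 pairs counted in this class, which 443 reactions make up, 3.1 kcal/mol is the median size of a barrier's move and 0.5 kcal/mol that of a gap's; eight of ten gaps move by 1.0 kcal/mol or less; where the gap is called in the gas phase, in 252 pairs, the order holds in the conductor-like model of acetonitrile in 222, turns in 2 and is too close to call in 28; this pair is among those counted. Should a further pair of this class come up, the gap in the conductor-like model of acetonitrile is usually found within 1.0 kcal/mol of the gap in the gas phase; a single barrier is another matter: its median move, 3.1 kcal/mol, is at least twice the gap's, 0.5 kcal/mol; how true the continuum model is lies outside these numbers. This pair's gap moves by 0.5 kcal/mol, within the allowance of 1.0 kcal/mol; the methyl member has the lower barrier in the gas phase and in the conductor-like model of acetonitrile alike: the order holds.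

How often such an estimate holds was counted on some computed cases of the class; for further cases it may hold less often.

On the same geometries the more reliable ωB97M-V/def2-TZVP gives gas-phase barriers of 17.3 kcal/mol for the methyl member and 16.2 kcal/mol for the vinyl member. By those values the vinyl member has the lower barrier, the reverse of the order found above. In acetonitrile, by the same solvent shifts as above, they become 19.1 kcal/mol for the methyl member and 18.5 kcal/mol for the vinyl member, so there the two barriers are too close to rank.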